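`C=[C:7](C)[CH:4](C)[C:9](=O)[NH:8]N`

The ring in which the bonds change has four atoms at the saddle point, C4, C7, N8 and C9, in the step `C=[C:7](C)[CH:4](C)[C:9](=O)[NH:8]N>>C[CH:4]=[C:9]=O.C=[C:7](C)[NH:8]N`. The drawn reactant shows what each of them carries. C7 is the alkene carbon that bears a methyl group and the methylene end, and it is bonded to C4. C4 bears a methyl group of its own and stands between C7 and the carbonyl carbon C9. C9 is bonded to N8, and N8 carries the terminal nitrogen.

Reading across to the products, N8-C7 is the new bond. C4-C7 breaks, and N8-C9 breaks. C4-C9 rises to a double bond. C4 and C9 leave with the carbonyl oxygen as one product, while C7 and N8 stay joined in the other, which keeps the methylene end and the terminal nitrogen.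

The saddle point and the minima on both sides were optimised at B3LYP-D3(BJ)/def2-SVP, and every other level here is a single point on those geometries. How high is the barrier at that level? What do single points at M06-2X/def2-TZVP and at ωB97M-V/def2-TZVP give for the same saddle point, and how far does each stand from the first figure?

For the energies, the level is B3LYP-D3(BJ)/def2-SVP in the gas phase and the energies are given in electronic energy, unless something else is named; a barrier is counted from the minimum at the reactant end of the path. For this step, the calculation arrives at a barrier in electronic energy above the minimum at the reactant end of the path at B3LYP-D3(BJ)/def2-SVP in the gas phase that comes to 89.1 kcal/mol. The first single point yields a barrier in electronic energy above the minimum at the reactant end of the path at M06-2X/def2-TZVP//B3LYP-D3(BJ)/def2-SVP in the gas phase that comes to 88.8 kcal/mol. The second single point yields a barrier in electronic energy above the minimum at the reactant end of the path at ωB97M-V/def2-TZVP//B3LYP-D3(BJ)/def2-SVP in the gas phase that comes to 88.8 kcal/mol.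

Now the energy of the step as a whole. The optimised minima have a reaction energy of 38.7 kcal/mol in electronic energy between the minima at the two ends of the path at B3LYP-D3(BJ)/def2-SVP in the gas phase. Next stands a reaction energy of 38.7 kcal/mol in electronic energy between the minima at the two ends of the path at M06-2X/def2-TZVP//B3LYP-D3(BJ)/def2-SVP in the gas phase. The remaining single point yields a reaction energy of 39.7 kcal/mol in electronic energy between the minima at the two ends of the path at ωB97M-V/def2-TZVP//B3LYP-D3(BJ)/def2-SVP in the gas phase.

Set against the level of the optimisation comes the shift of each single point. In electronic energy in the gas phase, the change from B3LYP-D3(BJ)/def2-SVP to M06-2X/def2-TZVP//B3LYP-D3(BJ)/def2-SVP moves the barrier, counted from the minimum at the reactant end of the path, by 0.3 kcal/mol, which counts as about the same. For the remaining level, in electronic energy in the gas phase, the change from B3LYP-D3(BJ)/def2-SVP to ωB97M-V/def2-TZVP//B3LYP-D3(BJ)/def2-SVP moves the barrier, counted from the minimum at the reactant end of the path, by 0.3 kcal/mol, which counts as about the same.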